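The bonds to be made and broken are read from the labelled reaction `c1ccc([N+:5](=[CH2:1])[O-:2])cc1.C[C:6]#[C:7]Br>>C[C:6]1=[C:7](Br)[CH2:1][N:5](c2ccccc2)[O:2]1`. The step drawn here, read from left to right, is a 1,3-dipolar cycloaddition of a nitrone to an alkyne. Two bonds have to form, C1-C7 and O2-C6, and none of the bonds between the reacting atoms breaks outright. C1-N5 drops to a single bond, and C7-C6 drops from a triple to a double bond. N5-O2 is drawn as a single bond on both sides of the arrow.

The nitrone `[CH2:1]=[N+:5]([O-:2])c1ccccc1` supplies three of the reacting atoms, in the chain C1, N5, O2. C1 is a methylene end, with two hydrogens and a double bond to N5. N5 carries the formal positive charge and bears a phenyl group. O2 is the other end of the chain and carries the formal negative charge. The alkyne `C[C:6]#[C:7]Br` supplies the remaining two reacting atoms, C6 and C7, joined by the triple bond. C6 bears a methyl group, C7 bears a bromine atom, and neither carbon carries a hydrogen. The pairing as drawn is specific: the methylene end C1 joins the bromine-bearing carbon C7, and O2 joins the methyl-bearing carbon C6.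

What is new in the product `C[C:6]1=[C:7](Br)[CH2:1][N:5](c2ccccc2)[O:2]1` is a ring of five atoms that holds the double bond between C6 and C7. C6 now bears oxygen and the methyl group, C7 bears bromine and C1, and N5, with three single bonds, carries no formal charge, as O2 carries none.

Geometries from B3LYP-D3(BJ)/def2-SVP; on them electronic energies in the gas phase, barriers from the separated molecules. +5.0 kcal/mol: by so much this step's barrier moves from B3LYP-D3(BJ)/def2-SVP, 4.5 kcal/mol, to ωB97M-V/def2-TZVP, 9.5 kcal/mol. For that change the class's median is +4.8 kcal/mol over 194 steps computed alike; eight of ten lie between +3.5 kcal/mol and +5.6 kcal/mol; this step lies inside that span. In eight of ten or more of these steps the class's median, added to the barrier at B3LYP-D3(BJ)/def2-SVP, gave the barrier at ωB97M-V/def2-TZVP to within 1.3 kcal/mol: on a next step of the class computed alike allow for that much. This step's own sum, 9.3 kcal/mol, misses its barrier at ωB97M-V/def2-TZVP by 0.2 kcal/mol: within the allowance.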